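Which bonds change in this step, and what does its barrier tell us about a next step of its kind?

Start from the drawing, `COc1ccc([C:2]([O:6][CH2:3][CH:4]=[CH2:8])=[S:5])cc1>>COc1ccc([C:2](=[O:6])[S:5][CH2:8][CH:4]=[CH2:3])cc1`. C2 carries a benzene ring with a methoxy group para to it, a double bond to S5 and a single bond to O6. O6 bears an allyl chain: C3 is a methylene carbon, C4 a methine carbon, and C8 the terminal methylene carbon, joined to C4 by a double bond. As drawn, from left to right, this step is a concerted [3,3] rearrangement of an O-allylic thiono compound to the S-allylic thiolo compound.

S5 and C8 are the atoms that join: S5-C8 forms and O6-C3 breaks. C2-O6 rises to a double bond and S5-C2 drops to a single bond. In the chain, C3-C4 rises to a double bond and C4-C8 drops to a single bond. At the saddle point the reacting atoms form a ring of six atoms, a boat. In the product, `[CH2:3]=[CH:4][CH2:8][S:5][C:2](=[O:6])c1ccc(OC)cc1`, the allyl chain hangs on sulfur through C8, and C3 is now the terminal methylene carbon.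

Gas phase, electronic energies, barriers from the reactant at its lowest located minimum; the geometries come from B3LYP-D3(BJ)/def2-SVP. Between B3LYP/def2-SVP and B3LYP-D3(BJ)/def2-SVP this step's barrier moves by -2.4 kcal/mol: from 30.6 kcal/mol to 28.2 kcal/mol. Of its class 201 steps are computed alike: for them that move has a median of -2.2 kcal/mol, and eight of ten lie between -3.5 kcal/mol and -1.0 kcal/mol: this step lies inside that span. What carries over to a next step computed alike is the barrier at B3LYP/def2-SVP plus the class's median, with an allowance of 1.3 kcal/mol, as an estimate of the barrier at B3LYP-D3(BJ)/def2-SVP: of the steps counted, eight of ten or more bear that out. 2.4 kcal/mol is this step's miss with nothing added, 0.2 kcal/mol its miss with the median added (30.6 kcal/mol gives 28.4 kcal/mol, against 28.2 kcal/mol at B3LYP-D3(BJ)/def2-SVP); the second is within the allowance. This step belongs to the 201 steps counted.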